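`Cl[C:9]#[N+:2][O-:4].CS[C:5]1=[CH:1]C(=O)CCC1`

What is the barrier of this step, and on what does its value depend?

The bonds change in a ring of five atoms, C9, N2 and O4 of one molecule with C1 and C5 of the other, in the reaction `Cl[C:9]#[N+:2][O-:4].CS[C:5]1=[CH:1]C(=O)CCC1>>CS[C@:5]12CCCC(=O)[C@H:1]1[C:9](Cl)=[N:2][O:4]2`. The step drawn here, read from left to right, is a 1,3-dipolar cycloaddition of a nitrile oxide to an alkene. The new bonds are C9-C1 and O4-C5, and they close that ring. C1-C5 drops to a single bond, and C9-N2 drops from a triple to a double bond. C5 bears the methylthio group, C1 stands next to the carbonyl carbon, and the chlorine stays on C9. Two questions are open. How high does the saddle point lie in each kind of energy? From which zero is it counted?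

Unless something else is named, an energy here is an electronic energy at ωB97M-V/def2-TZVP on geometries from B3LYP-D3(BJ)/def2-SVP in the gas phase and a barrier is counted from the separated molecules. The calculation finds a 5.0 kcal/mol barrier at ωB97M-V/def2-TZVP//B3LYP-D3(BJ)/def2-SVP in the gas phase, in electronic energy, above the separated molecules. With zero-point energy included, the step has a 5.7 kcal/mol barrier at ωB97M-V/def2-TZVP//B3LYP-D3(BJ)/def2-SVP in the gas phase, in electronic energy with zero-point energy, above the separated molecules. Enthalpy brings a 4.8 kcal/mol barrier at ωB97M-V/def2-TZVP//B3LYP-D3(BJ)/def2-SVP in the gas phase, in enthalpy, above the separated molecules. The harmonic free energy comes next, with a 20.0 kcal/mol barrier at ωB97M-V/def2-TZVP//B3LYP-D3(BJ)/def2-SVP in the gas phase, in free energy (harmonic, 1 atm), above the separated molecules. The treatment of the low modes gives an 18.9 kcal/mol barrier at ωB97M-V/def2-TZVP//B3LYP-D3(BJ)/def2-SVP in the gas phase, in free energy (low modes after Grimme, 1 atm), above the separated molecules.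

The standard state of a dissolved species is a fixed concentration, and its free energy is counted at that concentration. On that footing the harmonic free energy stands as an 18.2 kcal/mol barrier at ωB97M-V/def2-TZVP//B3LYP-D3(BJ)/def2-SVP in the gas phase, in free energy (harmonic, 1 M), above the separated molecules. Its low-mode version comes to a 17.0 kcal/mol barrier at ωB97M-V/def2-TZVP//B3LYP-D3(BJ)/def2-SVP in the gas phase, in free energy (low modes after Grimme, 1 M), above the separated molecules.

So far each count began at the separated molecules. The two partners also form a complex, a minimum at the reactant end of the path, and this offers a second zero. How high is the saddle point above it? That zero carries a 12.8 kcal/mol barrier at ωB97M-V/def2-TZVP//B3LYP-D3(BJ)/def2-SVP in the gas phase, in electronic energy, above the complex of the two partners. Its free-energy counterpart is a 15.6 kcal/mol barrier at ωB97M-V/def2-TZVP//B3LYP-D3(BJ)/def2-SVP in the gas phase, in free energy (harmonic, 1 M), above the complex of the two partners.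

The method of the geometries has its own gap between the two zeros. Counted from the complex of the two partners the barrier in electronic energy at B3LYP-D3(BJ)/def2-SVP in the gas phase is 10.4 kcal/mol higher than counted from the separated molecules. The depth of the complex is no sharp number here: in a double-zeta basis close partners borrow each other's basis functions, and that lowers both the complex and the transition state by a few kcal/mol against the separated molecules.

Where does the step lead? It ends with a reaction energy of -47.8 kcal/mol at ωB97M-V/def2-TZVP//B3LYP-D3(BJ)/def2-SVP in the gas phase, in electronic energy, between the minima at the two ends of the path. The method of the geometries returns a reaction energy of -36.8 kcal/mol at B3LYP-D3(BJ)/def2-SVP in the gas phase, in electronic energy, between the minima at the two ends of the path.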